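Student: When somebody quotes a barrier for this rearrangement, how far does the number depend on the level that stands behind it?

Start with the bonds. In `c1coc([C:1]([O:6][CH2:9][CH:7]=[CH2:4])=[CH2:8])c1` one bond has to be made, C8-C4, the new bond between the two terminal methylene carbons. One has to go: O6-C9 breaks, and with it the allyl group leaves the oxygen. The other four bonds along the chain change their order. C1-O6 rises to a double bond, and C9-C7 rises to a double bond. C8-C1 drops to a single bond, and C7-C4 drops to a single bond. What results is the ketone `[CH2:9]=[CH:7][CH2:4][CH2:8][C:1](=[O:6])c1ccco1`, in which the furan ring is still attached to C1 and a butenyl chain hangs from the carbonyl carbon.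

At the saddle point the reacting atoms C1, O6, C9, C7, C4 and C8 form a ring of six atoms, and its shape is a boat. The saddle point and the minima on both sides were optimised at B3LYP-D3(BJ)/def2-SVP; every other level named below is a single point on those geometries.

Two questions are then open. What does going from the geometry's own level to each of the other levels do to the barrier? And how high is the barrier at each of them?

A convention comes before any energy: unless something else is named, an energy here is an electronic energy at B3LYP-D3(BJ)/def2-SVP in the gas phase, and a barrier is counted from the reactant at its lowest located minimum.

Now the shifts, one level after the other. For the first of the other levels, set against B3LYP-D3(BJ)/def2-SVP, M06-2X/6-311+G(d,p)//B3LYP-D3(BJ)/def2-SVP raises the barrier, counted from the reactant at its lowest located minimum, by 5.6 kcal/mol, both in electronic energy in the gas phase. For the second, set against B3LYP-D3(BJ)/def2-SVP, ωB97X-D/def2-TZVP//B3LYP-D3(BJ)/def2-SVP raises the barrier, counted from the reactant at its lowest located minimum, by 5.4 kcal/mol, both in electronic energy in the gas phase.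

That leaves the barriers themselves, in the same order of levels: the barrier in electronic energy above the reactant at its lowest located minimum in the gas phase, always with the saddle point and the minima on both sides as optimised at B3LYP-D3(BJ)/def2-SVP, comes to 28.2 kcal/mol at B3LYP-D3(BJ)/def2-SVP, 33.8 kcal/mol at M06-2X/6-311+G(d,p) and 33.6 kcal/mol at ωB97X-D/def2-TZVP.

The reaction energy belongs to the same question, so here it is level by level. The geometry's own level yields a reaction energy of -20.4 kcal/mol in electronic energy between the separate, relaxed molecules of the two sides at B3LYP-D3(BJ)/def2-SVP in the gas phase. Next comes a reaction energy of -19.5 kcal/mol in electronic energy between the separate, relaxed molecules of the two sides at M06-2X/6-311+G(d,p)//B3LYP-D3(BJ)/def2-SVP in the gas phase. The remaining single point has a reaction energy of -22.0 kcal/mol in electronic energy between the separate, relaxed molecules of the two sides at ωB97X-D/def2-TZVP//B3LYP-D3(BJ)/def2-SVP in the gas phase.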